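Three bonds have to be made or broken in `C[C@H:2](OC(F)(F)F)[C:8](=O)[CH:7]=[N+:5]=[N-:3]>>C[C@H:2](OC(F)(F)F)[CH:7]=[C:8]=O.[N:5]#[N:3]`: C2-C7 forms, while C2-C8 and C7-N5 break.

As drawn, from left to right, this step is a Wolff rearrangement.

What stands on the left? One molecule, `C[C@H:2](OC(F)(F)F)[C:8](=O)[CH:7]=[N+:5]=[N-:3]`, a ketone whose carbonyl carbon C8 is bonded to two carbons, C2 and C7. C7 bears one hydrogen and a diazo group, and its double bond runs to N5. In that group N5 carries the positive formal charge and N3 the negative one.

What stands on the right? Two molecules: the ketene `C[C@@H](C=C=O)OC(F)(F)F` and dinitrogen, `[N:5]#[N:3]`. Neither carries a formal charge on any atom. The nitrogen molecule consists of N5 and N3 alone, parted from the carbon skeleton.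

Which further bonds differ between the drawings? C8-C7 rises to a double bond. N5-N3 rises to a triple bond.

What sits at the reacting atoms? C2 is a stereocentre, and besides its bond to C8 it carries a methyl group and a trifluoromethoxy group. On the product side C7 stands in the place of C8 at this centre, and the drawn sense of the centre is unchanged. C8 ends as the central carbon of the ketene, with one double bond to C7 and one to oxygen.

For both reaction energies the reactant side's energy is taken off the product side's: a difference between the separate, relaxed molecules of the two sides; a single level serves throughout, B3LYP-D3(BJ)/def2-SVP in the gas phase, for geometries and harmonic frequencies too; the class is one in which one molecule becomes two.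

In electronic energy the reaction energy is -22.7 kcal/mol, with zero-point energy -25.5 kcal/mol: this step's correction comes to -2.8 kcal/mol.

Zero-point energy is what vibrations hold even at absolute zero; two molecules made from one have fewer vibrations together than the one had.

Taking every class together, over 8,144 computed steps in which one molecule becomes two, none larger than 24 non-hydrogen atoms, -3.8 kcal/mol is the median correction, and from -5.0 kcal/mol to -2.4 kcal/mol lie four in five; so a step of no known class is estimated by its electronic reaction energy less 3.8 kcal/mol, with 1.4 kcal/mol as the margin.

Set apart as this class, 110 counted steps show a median correction of -2.9 kcal/mol, with -3.0 kcal/mol to -2.7 kcal/mol for four in five; this step's own correction lies inside that range.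

The reaction energy with zero-point energy of a further step of this class is estimated by its electronic reaction energy less 2.9 kcal/mol, the margin being 0.2 kcal/mol, as far as that range reaches from the median; what the margin covers is the correction's spread, not the error of a reaction energy.

On this step the coarser rule gives -26.5 kcal/mol against -25.5 kcal/mol computed: 1.0 kcal/mol apart, inside the coarser rule's margin of 1.4 kcal/mol.

With the class known, -22.7 kcal/mol less 2.9 kcal/mol comes to -25.6 kcal/mol, which leaves 0.1 kcal/mol to the computed -25.5 kcal/mol, inside the class's margin of 0.2 kcal/mol; of the two the class's rule lands nearer. With the geometries unchanged, a better level, ωB97M-V/def2-TZVP, gives this step an electronic reaction energy of -34.3 kcal/mol.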